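`COC[C:3]1=[CH:6][C:7](=O)[C@H:4]1[Si](C)(C)C`

What happens to the opening of this four-membered ring when the group on C3 changes from methoxymethyl to difluoromethyl?

Let us start with the drawings: `COC[C:3]1=[CH:6][C:7](=O)[C@H:4]1[Si](C)(C)C` for the methoxymethyl member and `C[Si](C)(C)[C@H:4]1[C:7](=O)[CH:6]=[C:3]1C(F)F` for the difluoromethyl member. The ring holds four carbons: C3, C6, C7 and C4. C7 carries the carbonyl oxygen, C4 carries the trimethylsilyl group, and C3 carries the group that varies. That group is the one difference between the two molecules, apart from the opposite configurations drawn at C4. The hand is arbitrary, since either enantiomer of each member opens in the same way.

Now write out the step, here for the methoxymethyl member: `COC[C:3]1=[CH:6][C:7](=O)[C@H:4]1[Si](C)(C)C>>COC/[C:3]([CH:6]=[C:7]=O)=[CH:4]/[Si](C)(C)C`. C7-C4 breaks. C3-C4 rises to a double bond, C6-C3 drops to a single bond, and C7-C6 rises to a double bond. So the varied group stands on an atom whose bonds change, yet C3 is neither end of the bond that breaks. It is bonded to C4, one of those two ends.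

Before any numbers, consider what a forecaster made of this. The forecaster reasoned that C4 would take on electron deficiency as its bond to the carbonyl carbon stretched. It reasoned that the silyl group would ease this deficiency by donation. The forecaster expected partial positive character to spread from C4 into C3, a mistaken premise, since C3 is the middle carbon of an allyl unit and conjugation would pass any such charge to C6 instead. On the forecaster's premise, a methoxymethyl group should act at C3 like an ordinary alkyl group and do that charge no harm. A difluoromethyl group should pull electron density from C3 through its two fluorines and work against that charge distribution. The forecaster expected the methoxymethyl member to have the lower barrier and guessed the size of the gap.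

For the energies, barriers are counted from the reactant at its lowest located minimum; unless something else is named they are given in electronic energy, in the gas phase, at ωB97M-V/def2-TZVP//B3LYP-D3(BJ)/def2-SVP. On the order of the two members, the blind forecast that the methoxymethyl member would have the lower barrier holds: the barrier in electronic energy above the reactant at its lowest located minimum at ωB97M-V/def2-TZVP//B3LYP-D3(BJ)/def2-SVP in the gas phase for the difluoromethyl member, 25.8 kcal/mol, is higher than that for the methoxymethyl member, 23.2 kcal/mol. The blind forecast of 1.2 kcal/mol for the gap by which the methoxymethyl member would lie below the other, both barriers taken in electronic energy above the reactant at its lowest located minimum at ωB97M-V/def2-TZVP//B3LYP-D3(BJ)/def2-SVP in the gas phase, came out 1.4 kcal/mol too small, which counts as a hit. Read from the methoxymethyl member to the other, the barrier in electronic energy above the reactant at its lowest located minimum at ωB97M-V/def2-TZVP//B3LYP-D3(BJ)/def2-SVP in the gas phase of the difluoromethyl member lies 2.6 kcal/mol above that of the methoxymethyl member.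

Now look at each transition state in turn. For the quantities that describe them, bond orders are Wiberg bond orders in the IAO basis and charges are IAO charges, at B3LYP-D3(BJ)/def2-SVP. Take the two ends of the breaking bond, and the two members are about the same in the charge on C7 and the charge on C4, all at the transition state. The place of each saddle point along the path comes next: the transition state of the methoxymethyl member is central, and the transition state of the difluoromethyl member is late.

At the end of the step stand the opened products, and the reaction energy in electronic energy between the separate, relaxed molecules of the two sides at ωB97M-V/def2-TZVP//B3LYP-D3(BJ)/def2-SVP in the gas phase for the methoxymethyl member, -2.5 kcal/mol, and that for the difluoromethyl member, -2.5 kcal/mol, are about the same. One further pair of barriers closes the comparison: the barrier in electronic energy above the reactant at its lowest located minimum at B3LYP-D3(BJ)/def2-SVP in the gas phase for the difluoromethyl member, 23.9 kcal/mol, is higher than that for the methoxymethyl member, 21.7 kcal/mol.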